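Which bonds have to be made and broken in `FC(F)(F)/[N:9]=[CH:4]/[CH:7]=[N+:6]=[N-:8]>>FC(F)(F)[n:9]1[n:8][n:6][cH:7][cH:4]1`? One bond forms, N9-N8, and the drawing has none that breaks.

As drawn, from left to right, this step is a ring closure of an alpha-diazoimine to a 1,2,3-triazole.

What stands at the two atoms that join? N9 is the imine nitrogen, double-bonded to C4 and carrying the trifluoromethyl group. N8 is the terminal nitrogen of the diazo group, bonded to N6 alone and bearing a formal negative charge. N6 bears the formal positive charge and stands on C7.

What links them? C4 and C7 each carry one hydrogen and are joined by a single bond. N9 and N8 stand at the two ends of a chain of five atoms.

What else changes in the drawing? N9-C4 and C7-N6 drop to single bonds, and C4-C7 rises to a double bond.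

What is the product? It is a neutral five-membered ring with no formal charge on any atom.

Nothing was optimised in a solvent model: the gas-phase geometries are kept, and the energy in such a model is computed on them as they are; each barrier stands above the reactant at its lowest located minimum; every barrier here is an electronic energy at B3LYP-D3(BJ)/def2-SVP.

From a conductor-like polarizable continuum model of acetonitrile to the SMD (solvation model based on density) continuum model of acetonitrile this step's barrier goes from 12.3 kcal/mol to 11.7 kcal/mol, a shift of -0.6 kcal/mol with the change of model.

With 92 steps of this class counted, the barrier shifts by a median of -0.6 kcal/mol, in eight of ten steps by -0.7 kcal/mol to -0.4 kcal/mol; this step belongs to those counted and lies within that span.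

Turning to a further step of this class, to get the barrier in the SMD model of acetonitrile, take 0.6 kcal/mol off the one in the conductor-like model of acetonitrile; the margin on that is 0.2 kcal/mol, the span's greatest distance from the median; the margin tells how well the one model's barrier can stand in for the other's, nothing on either model's accuracy.

For the step at hand, 12.3 kcal/mol less 0.6 kcal/mol gives 11.7 kcal/mol, the very value computed in the SMD model of acetonitrile, to the tenth; had nothing been taken off, 0.6 kcal/mol would lie between the two.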